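The forecaster thought first of a shift of one saturated carbon across a frame of three carbons. It reasoned that nothing beyond the changing bonds would be involved.

What do the structures themselves show? The reactant is `C[C:8](C)=[CH:6][C:2](=O)[CH:7](O)O`. C7 carries two hydroxyl groups and is bonded to the carbonyl carbon C2. C8 carries two methyl groups and is doubly bonded to C6. The product is `C[C:8](C)([CH:6]=[C:2]=O)[CH:7](O)O`. Between the two pictures C7-C8 forms and C7-C2 breaks. C8-C6 drops to a single bond, and C2-C6 rises to a double bond. The four reacting atoms C7, C2, C6 and C8 make up a ring of four at the saddle point.

How high did the forecaster expect the barrier to be? The forecaster argued that such a migration of a saturated carbon should be intrinsically difficult on orbital grounds. It reasoned that the two hydroxyl groups on C7 would steady any positive character there, and that the fragment left behind would take up the matching negative character. The forecaster concluded that this help should only partly offset the difficulty.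

Where did the forecaster expect the transition state to lie? The forecaster judged that the product would lie above the reactant, with conjugation given up, a cumulated double bond made and a quaternary carbon created. The forecaster inferred that the transition state should therefore look like the product. It expected the new bond from C7 to be the shorter of the two and the old one to be the longer.

What does the geometry at the saddle point look like? On the two distances from C7: C7-C8 at the transition state, 2.43 Å, is longer than C7-C2, 2.14 Å.

How far have the bonds changed there? A word on definitions comes before that: the bond orders are of Wiberg's kind, in the IAO basis and the charges are IAO charges, at B3LYP-D3(BJ)/def2-SVP on the data set's geometries. The calculation gives a bond order of 0.25 for C7-C8 at the transition state and a bond order of 0.40 for C7-C2. As shares of each bond's change: C7-C8 has made 26% of its change in bond order, and C7-C2 has made 57% of its change in bond order. For the pair as a whole, on average the two forming and breaking bonds stand at 42% of their change in bond order. The other two ring bonds show a bond order of 1.55 for C2-C6 and a bond order of 1.16 for C8-C6. The calculation also gives a synchronicity of 0.63 at the transition state.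

Where does the charge sit? The calculation puts a charge of 0.16 e on C7 at the transition state, a charge of 0.31 e on C2 and a charge of 0.19 e on C8.

How are the energies counted? The convention is this: unless something else is named, an energy here is an electronic energy at B3LYP-D3/TZVP in the gas phase, and a barrier is counted from the reactant as the data set optimised it on its own. Bond orders and charges are ours, at B3LYP-D3(BJ)/def2-SVP on the geometries of the RGD1 data set; the energies are that set's own, at B3LYP-D3/TZVP; the set assigned the saddle point to this reaction with a trained classifier, and it reports no path followed from it at a DFT level.

How high is the saddle point? The calculation gives a barrier of 79.9 kcal/mol in electronic energy at B3LYP-D3/TZVP in the gas phase (above the reactant as the data set optimised it on its own).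

How do the two sides compare? The calculation gives a reaction energy in electronic energy at B3LYP-D3/TZVP in the gas phase (between the molecules of the two sides, each as the data set optimised it on its own) that comes to 4.5 kcal/mol.

And the way back? The calculation gives a reverse barrier in electronic energy at B3LYP-D3/TZVP in the gas phase (above the product as the data set optimised it on its own) that comes to 75.5 kcal/mol.

Now the verdicts, item by item. On the barrier: the blind forecast of 48.0 kcal/mol for the barrier in electronic energy at B3LYP-D3/TZVP in the gas phase (above the reactant as the data set optimised it on its own) was 31.9 kcal/mol too low.

On the forming bond: the blind forecast of 2.10 Å for C7-C8 at the transition state was 0.33 Å too short.

On the breaking bond: the forecast of 2.30 Å for C7-C2 was 0.16 Å too long.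

On the position of the transition state: the blind forecast that the transition state would be late does not hold: this is a central transition state.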